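`Fc1cccc([C@@H:1]2[CH:5]=[CH:6][CH2:4]2)c1`

An aryl group and one hydrogen sit on C1 of the reactant, and the aryl ring carries a single fluorine, meta to the ring carbon bonded to C1: `Fc1cccc([C@@H:1]2[CH:5]=[CH:6][CH2:4]2)c1>>Fc1cccc(/[CH:1]=[CH:5]/[CH:6]=[CH2:4])c1`. As drawn, from left to right, this step is an electrocyclic ring opening of a cyclobutene. The reactant, `Fc1cccc([C@@H:1]2[CH:5]=[CH:6][CH2:4]2)c1`, holds a four-membered ring made of carbon alone. Going round that ring, C1 is bonded to C5, C5 is joined to C6 by the double bond, C6 is bonded to C4, and C4 closes back onto C1. C1 is the one stereocentre of the molecule, and the aryl group on it is the one substituent on the ring. C5 and C6 each bear one hydrogen, and C4 is a methylene carbon with two hydrogens. The fluorine stands on the aryl ring, away from the four reacting carbons, and the molecule carries no formal charge. The C1-C4 bond breaks. C1-C5 rises to a double bond, and C6-C4 rises to a double bond. C5-C6 drops to a single bond. The product, `[CH2:4]=[CH:6]/[CH:5]=[CH:1]/c1cccc(F)c1`, is an open-chain diene, and its new double bonds stand at the two ends of the four-carbon chain. C1 now bears the aryl group and one hydrogen as a trigonal carbon, with the aryl group and C6 drawn trans across C1-C5, and its stereocentre is lost. C4 is now a terminal methylene group. The aryl ring and its fluorine are drawn alike on both sides of the arrow. On geometries from B3LYP-D3(BJ)/def2-SVP throughout: electronic energies in the gas phase, with barriers from the reactant at its lowest located minimum. The barrier of this step: 27.5 kcal/mol at B3LYP/def2-SVP; 27.6 kcal/mol at B3LYP-D3(BJ)/def2-SVP; the move, +0.1 kcal/mol. Over 208 steps of the class, computed alike, that change has a median of -0.7 kcal/mol; its middle eight tenths run from -1.0 kcal/mol to +0.1 kcal/mol: this step lies at the upper edge of that span. For a next step of this class computed alike: add the class's median to the barrier at B3LYP/def2-SVP and allow for 0.8 kcal/mol: in eight of ten or more of these steps the sum lay that near the barrier at B3LYP-D3(BJ)/def2-SVP. This step's own sum, 26.8 kcal/mol, misses its barrier at B3LYP-D3(BJ)/def2-SVP by 0.8 kcal/mol: within the allowance; with nothing added the two barriers lie 0.1 kcal/mol apart; this step is itself among the 208 steps counted.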